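As drawn, `CO[B:1](OC)[CH2:7]/[CH:2]=[CH:5]/c1ccncc1>>CO[B:1](OC)[C@H:5](c1ccncc1)[CH:2]=[CH2:7]` places a boron atom, B1, bearing two methoxy groups, at one end of a three-carbon chain and a pyridine ring at the other end. As drawn, from left to right, this step is a 1,3-borotropic shift of an allylboron compound. In the reactant `CO[B:1]([CH2:7]/[CH:2]=[CH:5]/c1ccncc1)OC`, B1 is bonded to two methoxy oxygens and to the methylene carbon C7. C7 bears two hydrogens and is joined by a single bond to C2. C2 bears one hydrogen and is joined to C5 by a double bond, drawn trans. C5 bears one hydrogen and the pyridine ring, attached through the ring carbon opposite the ring nitrogen. That six-membered ring holds one nitrogen, which is bonded to no boron on either side of the arrow. B1 has three bonds in both structures, and neither structure carries a formal charge. The methoxy groups and the pyridine group keep all their bonds, and each hydrogen stays on its carbon. The chain C7, C2, C5 stays connected in the same sequence. B1-C5 forms and B1-C7 breaks. C7-C2 rises to a double bond, and C2-C5 drops to a single bond. In the product `[CH2:7]=[CH:2][C@H:5]([B:1](OC)OC)c1ccncc1`, C5 now bears boron, hydrogen, the pyridine ring and C2, four different groups, and is drawn as a stereocentre, while C7 has become the terminal methylene of a vinyl group on C5. Counted from the reactant at its lowest located minimum: electronic energies, gas phase, geometries from B3LYP-D3(BJ)/def2-SVP throughout. The barrier of this step: 43.2 kcal/mol at B3LYP-D3(BJ)/def2-SVP; 45.1 kcal/mol at B3LYP-D3(BJ)/def2-TZVP; the move, +1.9 kcal/mol. The class's own record, 49 steps computed alike: a median move of +2.2 kcal/mol, eight of ten from +1.6 kcal/mol to +2.6 kcal/mol: this step lies inside that span. Add the class's median to a barrier at B3LYP-D3(BJ)/def2-SVP: in eight of ten or more of these steps the sum lay within 0.6 kcal/mol of the barrier at B3LYP-D3(BJ)/def2-TZVP; on a next step of the class allow for as much. For this step the sum is 45.4 kcal/mol and the barrier at B3LYP-D3(BJ)/def2-TZVP 45.1 kcal/mol: 0.3 kcal/mol apart, within the allowance; with nothing added the two barriers lie 1.9 kcal/mol apart; this step is itself among the 49 steps counted.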